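The bonds to be made and broken carry the atom labels of the reaction `c1coc([C:10]2=[CH:2][CH2:8][CH2:3][CH:6]=[CH:5]2)c1.Cl[C:12]#[CH:9]>>c1coc(-[c:10]2[cH:5][cH:6][cH:3][cH:8][cH:2]2)c1.Cl[CH:12]=[CH2:9]`. As drawn, from left to right, this step is a transfer of two hydrogens from a cyclohexadiene to an alkyne, drawn as one step. On the left stand two molecules. One holds a six-membered carbon ring with a furan ring attached through the furan carbon next to oxygen. In the carbon ring, C10 bears the furan ring and is double-bonded to C2, and C5, bonded to C10, is double-bonded to C6. The remaining ring atoms, C8 and C3, are bonded to each other and to C2 and C6 respectively, and each carries two hydrogens, among them H8 on C8 and H3 on C3. The other molecule is chloroethyne, with the triple bond C9-C12, chlorine on C12 and one hydrogen on C9. On the right stand a furan bearing a phenyl group and chloroethene. H8 passes from C8 to C9: H8-C8 breaks and H8-C9 forms. H3 passes from C3 to C12: C3-H3 breaks and H3-C12 forms. In chloroethene, C9 carries two hydrogens, C12 carries one hydrogen and the chlorine, and C9-C12 is a double bond. The carbon ring, with one hydrogen on each of C8 and C3, is the phenyl group, attached through C10. The geometries come from B3LYP-D3(BJ)/def2-SVP and stay the same at both levels; the comparison is of electronic energies in the gas phase; reaction energies are differences between the separate, relaxed molecules of the two sides. For this step the calculation gives a reaction energy of -60.9 kcal/mol at B3LYP-D3(BJ)/def2-SVP and of -60.0 kcal/mol at B3LYP-D3(BJ)/def2-TZVP: the reaction energy shifts by +0.9 kcal/mol. In this class, with 46 steps counted, the shift has a median of +0.9 kcal/mol, eight of ten from +0.6 kcal/mol to +1.4 kcal/mol; this step, one of those counted, lies inside that span. On a further step of the class, the reaction energy at B3LYP-D3(BJ)/def2-TZVP is estimated as the one at B3LYP-D3(BJ)/def2-SVP plus 0.9 kcal/mol; 0.5 kcal/mol is the margin, that span's farthest reach from its median; such a margin covers the move from one level to the other and says nothing of the error left at the second; 0.5 kcal/mol of margin on a median of 0.9 kcal/mol is more than half: what carries to a further step is the direction of the shift more than its size. Worked on this step, -60.9 kcal/mol plus 0.9 kcal/mol makes -60.0 kcal/mol: the value at B3LYP-D3(BJ)/def2-TZVP, to the tenth; without the median shift the two values lie 0.9 kcal/mol apart.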